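Which bonds change when this nitrone meets this alkene, and how high is the barrier of the step?

Start with the drawing, and with the groups on the atoms that react: `C=CC[N+:1](=[CH2:6])[O-:9].C/[CH:3]=[CH:8]/CO>>C=CC[N:1]1[CH2:6][C@@H:8](CO)[C@H:3](C)[O:9]1`. The step drawn here, read from left to right, is a 1,3-dipolar cycloaddition of a nitrone to an alkene.

In the nitrone, N1 carries a formal positive charge and three substituents: an allyl group, the methylene carbon C6, joined to it by a double bond, and O9, which carries a formal negative charge. C6 bears two hydrogens and nothing else, and O9 bears no further group. The allyl group stands on N1, next to both of these end atoms, and its own carbon-carbon double bond takes no part in the drawn change.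

In the alkene, the double bond runs between C3 and C8. C3 bears a methyl group and one hydrogen, and C8 bears a hydroxymethyl group and one hydrogen. The methyl and hydroxymethyl groups are drawn trans across that double bond.

Now the changes. Two new bonds form: C6-C8 joins the methylene end of the nitrone to the alkene carbon with the hydroxymethyl group, and O9-C3 joins the nitrone oxygen to the alkene carbon with the methyl group. C6-N1 drops to a single bond, and C8-C3 drops to a single bond.

The product holds a new five-membered ring of N1, C6, C8, C3 and O9, and it carries no formal charges. N1 bears the allyl group, while C8 with its hydroxymethyl group and C3 with its methyl group are now stereocentres, each drawn with a defined configuration.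

Gas phase, electronic energies, barriers from the separated molecules; the geometries come from B3LYP-D3(BJ)/def2-SVP. This step's numbers are for its endo transition state. -0.9 kcal/mol: by so much this step's barrier moves from M06-2X/def2-TZVP, 14.9 kcal/mol, to ωB97M-V/def2-TZVP, 14.0 kcal/mol. For that change the class's median is -0.7 kcal/mol over 299 steps computed alike; eight of ten lie between -1.3 kcal/mol and -0.2 kcal/mol; this step lies inside that span. The barrier at M06-2X/def2-TZVP with the class's median added came within 0.6 kcal/mol of the barrier at ωB97M-V/def2-TZVP in eight of ten or more of these steps: allow for as much on a next step of the class. For this step the sum is 14.2 kcal/mol and the barrier at ωB97M-V/def2-TZVP 14.0 kcal/mol: 0.2 kcal/mol apart, within the allowance.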